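Student: When somebody quotes the barrier of this rearrangement, which number do they mean?

Look at the molecule as drawn before any number. The reactant `C1COC(/[CH:4]=[CH:5]\[O:6][CH2:3][CH:7]=[CH2:8])O1` has an ether oxygen, O6, between an allyl group (C3, C7, C8) and a cis alkene (C4, C5). C4 carries a five-membered cyclic acetal. The allyl carbons carry only hydrogens. On the way to `C1COC([C@H:4]([CH2:8][CH:7]=[CH2:3])[CH:5]=[O:6])O1`, C4-C8 forms and O6-C3 breaks. C5-O6 rises to a double bond and C3-C7 rises to a double bond, while C4-C5 drops to a single bond and C7-C8 drops to a single bond. The product is an aldehyde, with C5 as the carbonyl carbon. At the transition state the reacting atoms form a ring of six atoms, in a boat shape.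

What would one expect from that alone? The forecaster reasoned that the bare allyl part would offer nothing to speed the step. It thought that a boat should cost more than a chair, through eclipsing along the forming and breaking bonds and a flagpole contact. The forecaster judged that the cis acetal would make the boat less disfavoured against the chair. It reasoned that the acetal's two effects on the barrier should roughly cancel. For the reaction energy, the forecaster argued that trading the ether bond and an alkene for a carbon-carbon single bond and a strong carbonyl should release energy, and it thought that the acetal would change this hardly at all.

Now a convention is needed: barriers are counted from the reactant at its lowest located minimum; unless something else is named they are given in electronic energy, in the gas phase, at ωB97M-V/def2-TZVP//B3LYP-D3(BJ)/def2-SVP. For this boat saddle point the calculation gives a barrier in electronic energy above the reactant at its lowest located minimum at ωB97M-V/def2-TZVP//B3LYP-D3(BJ)/def2-SVP in the gas phase that comes to 35.1 kcal/mol. On the height of the climb, the blind forecast of 33.0 kcal/mol for the barrier in electronic energy above the reactant at its lowest located minimum at ωB97M-V/def2-TZVP//B3LYP-D3(BJ)/def2-SVP in the gas phase lies 2.1 kcal/mol under the calculated value. The blind forecast of -18.0 kcal/mol for the reaction energy in electronic energy between the separate, relaxed molecules of the two sides at ωB97M-V/def2-TZVP//B3LYP-D3(BJ)/def2-SVP in the gas phase lies 1.4 kcal/mol over the calculated value and counts as a hit.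

The starting point of the count comes next. Following the path back from the saddle point leads to a barrier in electronic energy above the minimum at the reactant end of the path at ωB97M-V/def2-TZVP//B3LYP-D3(BJ)/def2-SVP in the gas phase that comes to 32.0 kcal/mol.

Then the level of theory: on the geometries optimised at B3LYP-D3(BJ)/def2-SVP, the saddle point's and those of the minima on both sides, the barrier in electronic energy above the reactant at its lowest located minimum in the gas phase comes to 27.2 kcal/mol at B3LYP-D3(BJ)/def2-SVP, 32.2 kcal/mol at PBE0-D3(BJ)/def2-TZVP, 33.6 kcal/mol at ωB97X-D/6-311+G(d,p) and 35.1 kcal/mol at ωB97M-V/def2-TZVP. Against the level of the geometry, set against B3LYP-D3(BJ)/def2-SVP, PBE0-D3(BJ)/def2-TZVP//B3LYP-D3(BJ)/def2-SVP raises the barrier, counted from the reactant at its lowest located minimum, by 5.0 kcal/mol, both in electronic energy in the gas phase. Likewise, set against B3LYP-D3(BJ)/def2-SVP, ωB97X-D/6-311+G(d,p)//B3LYP-D3(BJ)/def2-SVP raises the barrier, counted from the reactant at its lowest located minimum, by 6.4 kcal/mol, both in electronic energy in the gas phase.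

The medium closes the tour. For toluene, going from the gas phase to a conductor-like polarizable continuum model of toluene at B3LYP-D3(BJ)/def2-SVP, in electronic energy, moves the barrier, counted from the reactant at its lowest located minimum, by 0.9 kcal/mol, which counts as about the same, and going from the gas phase to the SMD (solvation model based on density) continuum model of toluene at B3LYP-D3(BJ)/def2-SVP, in electronic energy, moves the barrier, counted from the reactant at its lowest located minimum, by 0.9 kcal/mol, which counts as about the same. For acetonitrile, going from the gas phase to a conductor-like polarizable continuum model of acetonitrile at B3LYP-D3(BJ)/def2-SVP, in electronic energy, raises the barrier, counted from the reactant at its lowest located minimum, by 1.7 kcal/mol, and going from the gas phase to the SMD (solvation model based on density) continuum model of acetonitrile at B3LYP-D3(BJ)/def2-SVP, in electronic energy, raises the barrier, counted from the reactant at its lowest located minimum, by 2.0 kcal/mol.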